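Two new bonds have to be made in `C[C:8]#[N+:9][S-:1].CCO[CH:5]=[C:6](C)C>>CCO[C@@H:5]1[C:8](C)=[N:9][S:1][C:6]1(C)C`: C8-C5 and S1-C6. No bond breaks outright, but C8-N9 drops to a double bond and C5-C6 drops to a single bond. Can you see the ring coming? In the first molecule C8 carries a methyl group and joins N9, N9 joins S1, and S1 is the end atom, with the negative formal charge on it. In the other molecule C5 bears the ethoxy group and one hydrogen, and C6 bears two methyl groups. Join the ends and you have a five-membered ring of C5, C8, N9, S1 and C6. The step drawn here, read from left to right, is a 1,3-dipolar cycloaddition of a nitrile sulfide to an alkene.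

The saddle point and the minima on both sides were optimised at B3LYP-D3(BJ)/def2-SVP, and every other level you meet here is a single point on those geometries. How high is the barrier at each of those levels? And what does each change of level do to it? One convention comes before any number: unless something else is named, an energy here is an electronic energy at B3LYP-D3(BJ)/def2-SVP in the gas phase, and a barrier is counted from the separated molecules.

Take the shifts first, one level at a time. Begin with the basis set kept and the dispersion term taken off: in electronic energy in the gas phase, the change from B3LYP-D3(BJ)/def2-SVP to B3LYP/def2-SVP//B3LYP-D3(BJ)/def2-SVP raises the barrier, counted from the separated molecules, by 10.2 kcal/mol. Now put the dispersion term back and swap the basis set instead: in electronic energy in the gas phase, the change from B3LYP-D3(BJ)/def2-SVP to B3LYP-D3(BJ)/def2-TZVP//B3LYP-D3(BJ)/def2-SVP raises the barrier, counted from the separated molecules, by 3.1 kcal/mol. Next you change the functional as well, on that same basis set: in electronic energy in the gas phase, the change from B3LYP-D3(BJ)/def2-SVP to M06-2X/def2-TZVP//B3LYP-D3(BJ)/def2-SVP raises the barrier, counted from the separated molecules, by 6.4 kcal/mol. Here is another functional on that basis set, this one with a dispersion term in its name: in electronic energy in the gas phase, the change from B3LYP-D3(BJ)/def2-SVP to PBE0-D3(BJ)/def2-TZVP//B3LYP-D3(BJ)/def2-SVP raises the barrier, counted from the separated molecules, by 2.4 kcal/mol. Finally, return to the basis set of the geometries with a new functional: in electronic energy in the gas phase, the change from B3LYP-D3(BJ)/def2-SVP to ωB97X-D/def2-SVP//B3LYP-D3(BJ)/def2-SVP raises the barrier, counted from the separated molecules, by 4.0 kcal/mol.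

And the barriers themselves? Your starting point is a barrier of 9.8 kcal/mol in electronic energy above the separated molecules at B3LYP-D3(BJ)/def2-SVP in the gas phase. The first of the five other levels has a barrier of 20.1 kcal/mol in electronic energy above the separated molecules at B3LYP/def2-SVP//B3LYP-D3(BJ)/def2-SVP in the gas phase. The second has a barrier of 12.9 kcal/mol in electronic energy above the separated molecules at B3LYP-D3(BJ)/def2-TZVP//B3LYP-D3(BJ)/def2-SVP in the gas phase. In third place stands a barrier of 16.2 kcal/mol in electronic energy above the separated molecules at M06-2X/def2-TZVP//B3LYP-D3(BJ)/def2-SVP in the gas phase. The fourth has a barrier of 12.2 kcal/mol in electronic energy above the separated molecules at PBE0-D3(BJ)/def2-TZVP//B3LYP-D3(BJ)/def2-SVP in the gas phase. The fifth has a barrier of 13.9 kcal/mol in electronic energy above the separated molecules at ωB97X-D/def2-SVP//B3LYP-D3(BJ)/def2-SVP in the gas phase.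

What about the two ends of the step, the separate molecules and the ring? Keep the same order of levels. The level of the geometries has a -39.5 kcal/mol reaction energy in electronic energy between the separate, relaxed molecules of the two sides at B3LYP-D3(BJ)/def2-SVP in the gas phase. Then comes a -29.3 kcal/mol reaction energy in electronic energy between the separate, relaxed molecules of the two sides at B3LYP/def2-SVP//B3LYP-D3(BJ)/def2-SVP in the gas phase. The next entry is a -36.0 kcal/mol reaction energy in electronic energy between the separate, relaxed molecules of the two sides at B3LYP-D3(BJ)/def2-TZVP//B3LYP-D3(BJ)/def2-SVP in the gas phase. After it you have a -40.7 kcal/mol reaction energy in electronic energy between the separate, relaxed molecules of the two sides at M06-2X/def2-TZVP//B3LYP-D3(BJ)/def2-SVP in the gas phase. The fourth of the others has a -45.6 kcal/mol reaction energy in electronic energy between the separate, relaxed molecules of the two sides at PBE0-D3(BJ)/def2-TZVP//B3LYP-D3(BJ)/def2-SVP in the gas phase. The calculation closes the series with a -45.5 kcal/mol reaction energy in electronic energy between the separate, relaxed molecules of the two sides at ωB97X-D/def2-SVP//B3LYP-D3(BJ)/def2-SVP in the gas phase.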